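Let us begin with the drawing on the board: `c1c(cc(c(c1)[C@@H]1Cc2nccn2[CH2:8]1)-c1occn1)F.O=C1c2c(cccc2)C([N:5]1[O:7])=O>>c1cnc(-c2c([C@@H]3Cc4n([CH:8]3)ccn4)ccc(F)c2)o1.O=C1[N:5](C(=O)c2c1cccc2)[OH:7]`. On the left we have the substrate and the phthalimide oxyl. The substrate carries a five-membered ring fused to an imidazole, and that ring bears an aryl group with a fluorine and an oxazole on it. C8 is a ring methylene, bonded to a nitrogen of the imidazole and to the carbon that bears the aryl group. H8 is one of its two hydrogens. O7 is bonded to N5 of the imide. Comparing the two sides, we read off that C8-H8 breaks and H8-O7 forms, and C8 is left as a radical carbon.

The reaction is a hydrogen atom transfer to the phthalimide N-oxyl radical.

Suppose we had only this drawing. The forecaster saw the structures, the changing bonds, the method and what was asked, but no number. The forecaster reasoned that the nitrogen lone pair next to C8 would give the new radical some help, but that the imidazole would claim much of that pair. The forecaster judged the new oxygen-hydrogen bond to be slightly weaker than the carbon-hydrogen bond lost, so it expected a step between thermoneutral and slightly uphill. The forecaster argued that polar effects should favour the transition state, with positive charge growing on the carbon and negative charge on the oxyl. The forecaster expected loss of zero-point energy in the stretching mode to lower the electronic barrier, and it expected the tightening of soft modes to raise the free energy somewhat. The forecaster concluded that a slightly uphill step should have a modestly late transition state, with H8 nearer to O7 than to C8. The forecaster inferred from all this a barrier and a length for each of the two bonds to H8.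

Now we open the calculation. For the energies we take the setting: gas-phase free energy (298 K and 1 atm, low modes after Grimme), with barriers counted from the complex of the two partners. A neural network potential named OrbMol v2 provided both geometries and energies. The potential aims to copy ωB97M-V/def2-TZVPD. Each electronic energy carries a correction from a small network trained on like steps at the potential's target DFT level.

This step carries a barrier that comes to 19.6 kcal/mol. The blind guess of 13.0 kcal/mol for the barrier lies 6.6 kcal/mol under the calculated value. For the step as a whole we have an 11.9 kcal/mol reaction energy between the minima at either end, the products lying together as one complex. At this level, and between these minima, the step lies further uphill than the forecaster expected. The barrier is counted from a single arrangement and conformer of the partners, and a lower one may exist.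

Now the geometry, beginning on the imide side, which gives an N5-O7 length of 1.25 Å at the path's reactant end, an N5-O7 distance of 1.32 Å at the saddle and an N5-O7 distance of 1.37 Å at the path's product end. On the carbon side we set a C8-H8 distance of 1.09 Å at the path's reactant end beside C8-H8 measuring 1.32 Å at the saddle. The guess of 1.30 Å for C8-H8 is 0.02 Å shorter than the calculated value. On the oxygen side we set an H8-O7 distance of 0.98 Å at the product end of the path beside H8-O7 measuring 1.22 Å at the transition state. As for the forming bond, the forecast of 1.20 Å for H8-O7 is 0.02 Å shorter than the calculated value. The correction enters the electronic energy only, and the thermal terms are the potential's own.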